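In `COC(=O)CC[C@H:4]([CH3:8])[N+:2](C)(C)[O-:5]>>COC(=O)CC[CH:4]=[CH2:8].C[N:2](C)[OH:5]`, H8-O5 forms, H8-C8 breaks and C4-N2 breaks. The step drawn here, read from left to right, is a Cope elimination. The reactant `COC(=O)CC[C@H:4]([CH3:8])[N+:2](C)(C)[O-:5]` is a methyl ester whose chain carries an amine oxide group. N2 has four bonds, to O5, to C4 and to two methyl groups, and bears a formal positive charge, while O5 is bonded to N2 alone and bears a formal negative charge. C4 is a stereocentre, drawn with one defined configuration; its substituents are N2, a hydrogen, the methyl carbon C8 and a chain of two methylene groups that leads to the ester carbonyl. H8 is one of the three hydrogens on C8. The product side holds two separate molecules. One of them, `[CH2:8]=[CH:4]CCC(=O)OC`, is a methyl ester with a terminal alkene at the end of its chain. C8-C4 rises to a double bond, and C4, bonded to one hydrogen, C8 and the chain, is no stereocentre. C8 is a methylene end. The other molecule, `C[N:2](C)[OH:5]`, is dimethylhydroxylamine: N2 has three bonds, to O5 and to two methyl groups, and O5 is bonded to N2 and the former H8. Neither product carries a formal charge. A reaction energy is the difference between the separate, relaxed molecules of the two sides; all energies are electronic energies in the gas phase; the geometries come from B3LYP-D3(BJ)/def2-SVP and stay the same at both levels. This step's reaction energy is 9.5 kcal/mol at B3LYP-D3(BJ)/def2-SVP and 5.3 kcal/mol at B3LYP-D3(BJ)/def2-TZVP, a shift of -4.2 kcal/mol. Among the 81 steps counted for this class, the shift has its median at -3.1 kcal/mol; -4.4 kcal/mol to -2.0 kcal/mol holds eight of ten; this step, not one of those counted, lies inside that span. For a further step of this class, the reaction energy at B3LYP-D3(BJ)/def2-TZVP is estimated as the one at B3LYP-D3(BJ)/def2-SVP less 3.1 kcal/mol, usually to within 1.3 kcal/mol, as far as that span reaches from the median; the margin tells how well the one level can stand in for the other in this class, not how accurate either is. Worked on this step, 9.5 kcal/mol less 3.1 kcal/mol makes 6.4 kcal/mol, where B3LYP-D3(BJ)/def2-TZVP gives 5.3 kcal/mol; the two values lie 1.1 kcal/mol apart, inside the margin; if the 3.1 kcal/mol is left out, the gap comes to 4.2 kcal/mol.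

How often such an estimate holds was counted on some computed cases of the class; for further cases it may hold less often.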